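The forecaster pictured a bicycle with a bridge of two doubly bonded nitrogen atoms as the heart of the step. The step as drawn is `CC(=O)O[C@H]1C[C@H:6]2[N:4]=[N:1][C@@H:5]1[CH:8]=[N:7]2>>CC(=O)O[C@H]1C[CH:6]=[N:7][CH:8]=[CH:5]1.[N:1]#[N:4]`. As drawn, from left to right, this step is a retro-Diels-Alder loss of dinitrogen from the bicyclic adduct of an azine and an alkene.

The bridgeheads of the bicycle are C5 and C6, joined through N1 and N4, through C8 and N7, and through a pair of carbons of which one bears the ester group. C5 is bonded to N1, to C8 and to the carbon with the ester group. C6 is bonded to N4, to N7 and to a methylene carbon. The bonds C5-N1 and N4-C6 break. N1 and N4 leave as dinitrogen, and N1-N4 rises to a triple bond. C5-C8 rises to a double bond, as does C6-N7, while N7-C8 drops to a single bond. The ring of the larger product has six members.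

The forecaster reasoned that losing so stable a small molecule would push the barrier down. It thought that breaking two sigma bonds in one motion would keep the barrier above a trivial value. The forecaster expected the two breaking bonds to differ. It reasoned that the lone pair of N7 could delocalize into a vacancy developing on C6 as N4-C6 lengthens, which is probably mistaken, since that lone pair lies in the plane of the imine and is poorly aligned with the breaking bond. On that premise, it thought that C5 would gain less stabilization from its neighbours. It therefore expected N4-C6 to be clearly longer than C5-N1 at the transition state. The forecaster argued that a strongly exothermic step should have no late transition state. It reasoned that both bonds would have to stretch substantially before the conjugation of the new ring and the nitrogen triple bond were established. It concluded that the transition state would be central.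

The calculation comes in with the energies. What follows is electronic energy at ωB97M-V/def2-TZVP on geometries from B3LYP-D3(BJ)/def2-SVP in the gas phase wherever nothing else is named, with each barrier counted from the reactant at its lowest located minimum. For the whole step the calculation has a -34.7 kcal/mol reaction energy in electronic energy between the separate, relaxed molecules of the two sides at ωB97M-V/def2-TZVP//B3LYP-D3(BJ)/def2-SVP in the gas phase. The path runs in one stage, with a single imaginary frequency of 501i cm-1. The step has to cross a barrier in electronic energy above the reactant at its lowest located minimum at ωB97M-V/def2-TZVP//B3LYP-D3(BJ)/def2-SVP in the gas phase that comes to 10.3 kcal/mol. The blind forecast of 26.0 kcal/mol for the barrier in electronic energy above the reactant at its lowest located minimum at ωB97M-V/def2-TZVP//B3LYP-D3(BJ)/def2-SVP in the gas phase came out 15.7 kcal/mol too high.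

The geometry comes next. One breaking bond is C5-N1. The optimised structures have C5-N1 measuring 1.51 Å at the reactant end of the path, then C5-N1 measuring 1.86 Å at the transition state. The forecast of 2.00 Å for C5-N1 came out 0.14 Å too long, which counts as a hit. The other is N4-C6. Here the computed path has N4-C6 measuring 1.51 Å at the reactant end of the path, then N4-C6 measuring 1.78 Å at the transition state. The forecast of 2.20 Å for N4-C6 came out 0.42 Å too long. Side by side, C5-N1 at the transition state, 1.86 Å, is longer than N4-C6, 1.78 Å. The forecast that N4-C6 would be clearly longer than C5-N1 does not hold.

How far each bond has come is a matter of electron count between the atoms. By bond order is meant the Wiberg bond order in the IAO basis, by charge the IAO charge, at B3LYP-D3(BJ)/def2-SVP. The departing nitrogen pair shows an N1-N4 bond order of 2.34 at the transition state. The ring carries a C5-C8 bond order of 1.25, a C6-N7 bond order of 1.26 and an N7-C8 bond order of 1.58. Charges sit at the ends of the breaking bonds, and the path pairs C5 with a charge of -0.10 e at the reactant end of the path with C5 with a charge of -0.13 e at the transition state. The partner atom has N1 with a charge of -0.09 e at the reactant end of the path and N1 with a charge of -0.05 e at the transition state. On the other bond, the calculation sets N4 with a charge of -0.10 e at the reactant end of the path beside N4 with a charge of -0.06 e at the transition state. Its carbon end shows C6 with a charge of 0.04 e at the reactant end of the path and C6 with a charge of 0.05 e at the transition state. The motion across the saddle involves both bonds: C5-N1 makes up 54% of the stretching of the two breaking bonds in the imaginary mode, and N4-C6 makes up 46% of the stretching of the two breaking bonds in the imaginary mode. For the breaking bonds themselves, the bond order of C5-N1 at the transition state, 0.56, and that of N4-C6, 0.60, are about the same. In terms of progress, C5-N1 has made 40% of its change in bond order at the transition state, and N4-C6 has made 36% of its change in bond order. C5-N1 and N4-C6 are about equally far along at the transition state. On average the two breaking bonds stand at 38% of their change in bond order at the transition state. The blind forecast that the transition state would be central does not hold: this is an early transition state.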